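Let us begin with what we can read off the board. On the left we draw `[CH:1]#[N+:5][NH-:6]`. C1 carries one hydrogen and a triple bond to N5, N5 carries the formal positive charge, and N6 at the far end carries one hydrogen and the formal negative charge. On the right we draw `CC(C)O[CH:7]=[CH2:8]`. C7 carries one hydrogen and the oxygen of the isopropoxy group, while C8 is a bare methylene end with nothing on it but its two hydrogens. The double bond C7-C8 joins these two unlike ends, and the three-atom partner also has two unlike ends, C1 and N6.

So two ends can meet two ends in two ways, and this is our fork. Both ways close a ring of five atoms as drawn, and two new bonds form in each. On the substituted carbon at nitrogen path, C1-C8 and N6-C7 form: `[CH:1]#[N+:5][NH-:6].CC(C)O[CH:7]=[CH2:8]>>CC(C)O[C@H:7]1[NH:6][N:5]=[CH:1][CH2:8]1`. In that product, `CC(C)O[C@@H:7]1[CH2:8][CH:1]=[N:5][NH:6]1`, the carbon holding the oxygen is bonded to N6. On the substituted carbon at carbon path, C1-C7 and N6-C8 form: `[CH:1]#[N+:5][NH-:6].CC(C)O[CH:7]=[CH2:8]>>CC(C)O[C@H:7]1[CH:1]=[N:5][NH:6][CH2:8]1`. In that product, `CC(C)O[C@H:7]1[CH:1]=[N:5][NH:6][CH2:8]1`, the carbon holding the oxygen is bonded to C1. Either way, the carbon-carbon double bond of the ether partner drops to a single bond, and C1-N5 is drawn triple on the left and double on the right.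

Which end goes to which? Here we have the reasoning of a forecaster who saw only the structures. The forecaster reasoned that the filled orbital of the alkene would meet the empty orbital of the dipole. It reasoned that the oxygen lone pair would push electron density to the far end of the double bond, onto C8. The forecaster thought that C1 would be the electrophilic end of the dipole and N6 its nucleophilic end. It argued that the other orientation would force the nucleophilic N6 onto the electron-rich C8, a mismatch of polarity. The forecaster expected that the path joining C1 to C8 and N6 to C7 would have the lower barrier. The forecaster judged that the two ends of the dipole would be close in electronic character, and that the preference would be clear but moderate.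

For the energies, the level is ωB97M-V/def2-TZVP//B3LYP-D3(BJ)/def2-SVP in the gas phase and the energies are given in electronic energy, unless something else is named; a barrier is counted from the separated molecules. On the ordering of the two paths, the blind forecast that the substituted carbon at nitrogen path would have the lower barrier holds: the barrier in electronic energy above the separated molecules at ωB97M-V/def2-TZVP//B3LYP-D3(BJ)/def2-SVP in the gas phase on the substituted carbon at nitrogen path, 7.6 kcal/mol, is lower than that on the substituted carbon at carbon path, 12.8 kcal/mol. The blind forecast of 3.0 kcal/mol for the gap by which the substituted carbon at nitrogen path would lie below the other, both barriers taken in electronic energy above the separated molecules at ωB97M-V/def2-TZVP//B3LYP-D3(BJ)/def2-SVP in the gas phase, came out 2.2 kcal/mol too small.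

Now we walk each path to its saddle point. Bond orders are Wiberg bond orders in the IAO basis, at B3LYP-D3(BJ)/def2-SVP. We take the substituted carbon at nitrogen path, where the saddle point shows 2.21 Å for C1-C8 and 2.72 Å for N6-C7 at the transition state of the substituted carbon at nitrogen path. Reading the same two bonds by their order, C1-C8 has covered 29% of the way to its product bond order, and N6-C7 has covered 13% of the way to its product bond order. Comparing the pair directly, at the transition state of the substituted carbon at nitrogen path, N6-C7 is less advanced than C1-C8.

Over on the substituted carbon at carbon path, the saddle point has 2.25 Å for C1-C7 and 2.38 Å for N6-C8 at the transition state of the substituted carbon at carbon path. C1-C7 has covered 29% of the way to its product bond order, and N6-C8 has covered 26% of the way to its product bond order. As for the place of these saddle points along the path, the transition state is early in both paths.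

Setting the two paths against each other, the substituted carbon at nitrogen path is favoured over the substituted carbon at carbon path, of the paths computed. In numbers, the barrier in electronic energy above the separated molecules at ωB97M-V/def2-TZVP//B3LYP-D3(BJ)/def2-SVP in the gas phase of the substituted carbon at nitrogen path lies 5.2 kcal/mol below that of the substituted carbon at carbon path. Turning to the two products, the reaction energy in electronic energy between the separate, relaxed molecules of the two sides at ωB97M-V/def2-TZVP//B3LYP-D3(BJ)/def2-SVP in the gas phase on the substituted carbon at carbon path, -62.3 kcal/mol, is higher than that on the substituted carbon at nitrogen path, -69.1 kcal/mol. A final pair of barriers goes on the board: the barrier in electronic energy above the separated molecules at B3LYP-D3(BJ)/def2-SVP in the gas phase on the substituted carbon at nitrogen path, 3.7 kcal/mol, is lower than that on the substituted carbon at carbon path, 9.4 kcal/mol.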